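Two bonds have to be broken in `C[C@H:8]1[CH:5]=[C:2](c2ccc(C#N)cc2)[CH2:4][C:1](=O)[O:6]1>>C/[CH:8]=[CH:5]\[C:2](c1ccc(C#N)cc1)=[CH2:4].O=[C:1]=[O:6]`: C4-C1 and C8-O6, and the drawing shows no bond forming between atoms that are unconnected in the reactant. The step drawn here, read from left to right, is a retro-hetero-Diels-Alder loss of carbon dioxide from a 3,6-dihydro-2-pyranone to a diene. The reactant `C[C@H:8]1[CH:5]=[C:2](c2ccc(C#N)cc2)[CH2:4][C:1](=O)[O:6]1` is a cyclic ester with a six-membered ring. C1 is the carbonyl carbon of that ester, and O6 is the ring oxygen that links it to C8. With C4-C1 gone, C1 is detached from the methylene carbon C4; with C8-O6 gone, O6 is detached from C8. The ring is open at two places, and its atoms fall into two molecules. C1, O6 and the carbonyl oxygen leave as carbon dioxide `O=[C:1]=[O:6]`, in which O6-C1 rises to a double bond. The four carbons C4, C2, C5 and C8 make up the diene `[CH2:4]=[C:2](/[CH:5]=[CH:8]\C)c1ccc(C#N)cc1`. In this chain C4-C2 rises to a double bond, C5-C8 rises to a double bond, and C2-C5 drops to a single bond. C4 becomes the methylene end of the diene. C2 carries the para-cyanophenyl group. C5 carries one hydrogen. C8 carries a methyl group and one hydrogen; it is a stereocentre in the reactant and an alkene carbon in the product, where the C5-C8 double bond is drawn with that methyl group cis to C2. The class is one in which one molecule becomes two; for both reaction energies the reactant side's energy is taken off the product side's: a difference between the separate, relaxed molecules of the two sides; everything here is at B3LYP-D3(BJ)/def2-SVP in the gas phase, the geometries and harmonic frequencies too; 298.15 K, every species an ideal gas at 1 atm. A correction of -14.6 kcal/mol leads from this step's reaction energy of 6.1 kcal/mol in electronic energy to -8.5 kcal/mol in free energy. One molecule ends as two, so vibration has turned into free motion: the entropy term alone comes to -12.1 kcal/mol; beside the entropy term stands -2.5 kcal/mol of zero-point energy and thermal enthalpy. Across all classes, over 8,144 computed steps in which one molecule becomes two (none larger than 24 non-hydrogen atoms), the median correction is -15.1 kcal/mol, four in five from -17.1 kcal/mol to -13.3 kcal/mol; for a similar step of a class not counted here: take 15.1 kcal/mol off its electronic reaction energy; margin 2.0 kcal/mol. The margin is too narrow for some kinds of splitting, though, which take off about 18 kcal/mol. The 492 steps counted for this class have their median correction at -14.5 kcal/mol, and four in five of the corrections lie between -15.2 kcal/mol and -13.7 kcal/mol; this step's own correction lies inside that range. On a further step of the class the estimate of the reaction energy in free energy is its electronic reaction energy less 14.5 kcal/mol, give or take 0.8 kcal/mol, that range's farthest reach from its median; a margin here is on the correction alone, not on the reaction energy's own accuracy. For this step the coarser estimate is -9.0 kcal/mol, the computed value -8.5 kcal/mol: 0.5 kcal/mol away, inside the coarser rule's margin of 2.0 kcal/mol. With the class's median instead, 6.1 kcal/mol less 14.5 kcal/mol makes -8.4 kcal/mol, 0.1 kcal/mol away from the computed -8.5 kcal/mol, inside the class's margin of 0.8 kcal/mol; the nearer estimate is the class's.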